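A: Start from the drawing, `c1cc([C@@H:4]([CH2:7][CH:2]=[CH2:8])[CH:1]=[CH2:9])co1`. C4 is a saturated carbon that carries three carbon groups: a furyl ring joined through its position three, a vinyl group made of C1 and C9, and an allyl chain running through C7 and C2 to C8.

B: And the product?

A: `c1cc(/[CH:4]=[CH:1]\[CH2:9][CH2:8][CH:2]=[CH2:7])co1`. The furyl ring now stands on an alkene carbon, with the ring and the chain on the same side of that double bond. C7 has become a terminal methylene end.

B: Go through the bonds.

A: C7-C4 breaks. C8-C9 forms. C2-C7 rises to a double bond, and C4-C1 rises to a double bond. C8-C2 drops to a single bond, and C1-C9 drops to a single bond. The reacting atoms form a ring of six atoms at the transition state, and its shape is a boat.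

B: What would one say from the structures alone?

A: The forecaster reasoned that this is a sigmatropic shift with a single transition state and no intermediate, so the bonds should change in one stage. It reasoned that the new double bond would be conjugated with the furan, and that the step should therefore release energy and reach its transition state early. The forecaster thought that the furyl group would stabilise the allylic or radical character growing on C4, so breaking should run ahead of forming. For the height, the forecaster argued that a boat should cost more than a chair, and that the furyl group would pull the value down somewhat.

B: Then walk the path. Conventions before anything else.

A: For the energies, what follows is electronic energy at B3LYP-D3(BJ)/def2-SVP in the gas phase wherever nothing else is named, with each barrier counted from the minimum at the reactant end of the path. On the bonds, bond orders are Wiberg bond orders in the IAO basis.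

B: Where do the two sigma bonds stand at the reactant end of the stretch?

A: 2% into the stretch of the path in which the bonds change, the electronic energy at B3LYP-D3(BJ)/def2-SVP in the gas phase stands at 16.5 kcal/mol above the minimum at the reactant end of the path; C8-C9 is 2.80 Å long (bond order 0.02), C7-C4 is 1.67 Å long (0.89).

B: Next I would look at the top. Where does it come?

A: The transition state comes at 51% of the stretch of the path in which the bonds change. As to its position, the blind forecast that the transition state would be early does not hold: judged by how far the bond changes have come, the transition state is central.

B: How high is it?

A: The calculation gives a 36.5 kcal/mol barrier in electronic energy above the minimum at the reactant end of the path at B3LYP-D3(BJ)/def2-SVP in the gas phase. A single point on the same geometry yields a 45.9 kcal/mol barrier in electronic energy above the minimum at the reactant end of the path at ωB97M-V/def2-TZVP//B3LYP-D3(BJ)/def2-SVP in the gas phase.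

B: And the estimate of the height?

A: The blind forecast of 36.0 kcal/mol for the barrier in electronic energy above the minimum at the reactant end of the path at B3LYP-D3(BJ)/def2-SVP in the gas phase lies 0.5 kcal/mol under the calculated value and counts as a hit.

B: Which of the two sigma bonds has come further at the top?

A: There, at the transition state, C8-C9 is less advanced than C7-C4. Over the whole stretch, C7-C4 is half changed at 41% of the stretch of the path in which the bonds change, and C8-C9 is half changed at 63% of that stretch.

B: Now the sequence.

A: The blind forecast that C7-C4 would change before C8-C9 along the path holds: along the path C7-C4 changes before C8-C9.

B: Is there any pause between the two changes?

A: Concerning the shape of the path, the forecast that the path would run in one stage holds: along the path the bonds change in one stage.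

B: Finish at the product end. Look at the same two bonds again.

A: 96% into the stretch of the path in which the bonds change, the electronic energy at B3LYP-D3(BJ)/def2-SVP in the gas phase stands at 14.6 kcal/mol above the minimum at the reactant end of the path; C8-C9 is 1.74 Å long (bond order 0.88), C7-C4 is 2.72 Å long (0.03).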